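Notes to self, bromoethane step. The drawn reaction: `[N+:2]([O-:3])(C1CN(C1)C(=O)CSC[C@@H](C(=O)[O-])N)=O.C[CH2:8][Br:7]>>S(C[C@@H](C([O-])=O)N)CC(N1CC(C1)[N+:2]([O:3][CH2:8]C)=O)=O.[Br-:7]`. C8 is a methylene carbon carrying Br7 and a methyl group. O3 sits on N2 in a nitro group, with a negative formal charge on O3 and a positive one on N2. The ring carbon bearing that group belongs to a four-membered ring with an amide nitrogen in it, and the sulfur side chain with its amine and carboxylate hangs on the amide carbonyl. Reading across the arrow, O3-C8 forms and C8-Br7 breaks. In the product O3 carries the ethyl group, and bromide stands alone.

What happens here is an SN2 attack on an alkyl halide by an anion.

Which number is "the barrier" of this one saddle point? How does it move with the kind of energy, and with the zero of the count?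

Baseline for these notes: barriers count from the separated molecules, as gas-phase electronic energy, if nothing else is said. A neural network potential named OrbMol v2 gave the geometries and energies. The saddle point stands at a barrier of 33.3 kcal/mol, in electronic energy, above the isolated molecules. The path started from a single initial conformer.

Next kind of energy: free energy, with low modes after Grimme. That treatment counts each vibration as something between an oscillator and a free rotor, the softer the vibration the closer to the rotor. The same saddle point now carries a barrier of 45.3 kcal/mol, in free energy (Grimme's treatment of low modes, at 298 K and 1 atm), above the isolated molecules. Put as a shift, free energy instead of electronic energy lifts the barrier counted from the separated molecules by 12.0 kcal/mol.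

Then the zero. Two partners offer two candidates: the isolated molecules, or the bound pair of them. The second count gives a barrier of 38.7 kcal/mol, in electronic energy, above the partners' complex. From the complex of both partners the electronic barrier is 5.4 kcal/mol higher than from the separated molecules. The free-energy entry for that second count is a barrier of 40.3 kcal/mol, in free energy, above the complex of both partners. The potential aims to copy ωB97M-V/def2-TZVPD.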